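On seeing `CC(C)Cc1cc[c:7]([C:2](=O)[N:5]=[N+:3]=[N-:8])cc1>>CC(C)Cc1cc[c:7]([N:5]=[C:2]=O)cc1.[N:3]#[N:8]`, the forecaster thought of the dinitrogen that has to leave. The step drawn here, read from left to right, is a Curtius rearrangement.

What can anyone read off the drawing? A benzene ring bears an isobutyl group and, para to it, C7. C7 is bonded to the carbonyl carbon C2, and C2 to the azide chain N5, N3, N8. On the right of the arrow N5 stands on C7, C2 is doubly bonded to N5 and to its oxygen, and N3 and N8 have left as dinitrogen. So C7-N5 forms, while C7-C2 and N5-N3 break. C2-N5 rises to a double bond, and N3-N8 ends as the triple bond of dinitrogen.

What should the step look like from the structures alone? The forecaster pictured N5-N3 stretching while C7 slides across the C2-N5 edge in a bridged arrangement. The forecaster reasoned that dinitrogen would be an excellent leaving group. It argued that breaking a bond to nitrogen in a fairly stable azide would still cost energy, and that forcing an aryl carbon to bridge would cost energy too. The para isobutyl group should ease the step by a small amount. From these costs the forecaster judged how high the barrier would be.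

The forecaster expected C7 to sit a bit closer to C2 than to N5. It reasoned that the breaking carbon-carbon bond would be strong, and it expected the carbon-nitrogen bond to begin forming as the dinitrogen departs. It expected the old bond to be appreciably broken and the new one appreciably formed, with neither near completion. From that the forecaster concluded that the transition state would be central.

What is a height counted from, and in what kind of energy? Barriers are counted from the reactant at its lowest located minimum; unless something else is named they are given in free energy (harmonic, 1 M), in the gas phase, at ωB97M-V/def2-TZVP//B3LYP-D3(BJ)/def2-SVP. How high, then, is the climb? The calculation gives a 26.8 kcal/mol barrier in free energy (harmonic, 1 M) above the reactant at its lowest located minimum at ωB97M-V/def2-TZVP//B3LYP-D3(BJ)/def2-SVP in the gas phase. The blind forecast of 28.0 kcal/mol for the barrier in free energy (harmonic, 1 M) above the reactant at its lowest located minimum at ωB97M-V/def2-TZVP//B3LYP-D3(BJ)/def2-SVP in the gas phase lies 1.2 kcal/mol over the calculated value and counts as a hit. What lies at the far side of that climb? The step as a whole comes to a -63.3 kcal/mol reaction energy in free energy (harmonic, 1 M) between the separate, relaxed molecules of the two sides at ωB97M-V/def2-TZVP//B3LYP-D3(BJ)/def2-SVP in the gas phase.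

Next the geometry, starting with the migrating carbon and the atom it reaches. The optimised saddle point has C7-N5 at 2.12 Å at the transition state. The forecast of 2.10 Å for C7-N5 is 0.02 Å shorter than the calculated value and counts as a hit. For comparison, the finished bond stands with C7-N5 at 1.39 Å at the product end of the path.

And the bond that C7 leaves? The path has C7-C2 at 1.48 Å at the reactant end of the path and C7-C2 at 1.55 Å at the transition state. As for this distance, the forecast of 1.90 Å for C7-C2 is 0.35 Å longer than the calculated value.

One distance remains to be asked about, the bond to the departing nitrogen. The computed path has N5-N3 at 1.24 Å at the reactant end of the path and N5-N3 at 1.75 Å at the transition state.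

Distances give positions, so what measures how far each bond has come? For that question a definition is needed: the bond orders are of Wiberg's kind, in the IAO basis and the charges are IAO charges, at B3LYP-D3(BJ)/def2-SVP. The three bonds that form or break stand with a bond order of 0.18 for C7-N5 at the transition state, a bond order of 0.81 for C7-C2 and a bond order of 0.53 for N5-N3. The bond order of N5-N3 at the transition state, 0.53, is smaller than that of C7-C2, 0.81. Two further bonds come into it, with a bond order of 1.40 for C2-N5 at the transition state and a bond order of 2.84 for N3-N8.

How do the charges sit on the two nitrogens of the breaking bond? The calculation places 0.36 e on N3 at the reactant end of the path and 0.15 e on N3 at the transition state. Next to these stand -0.32 e on N5 at the reactant end of the path and -0.27 e on N5 at the transition state.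

What remains is each bond's progress against its whole change. Here C7-N5 stands at 16% of its change in bond order, C7-C2 stands at 21% of its change in bond order and N5-N3 stands at 64% of its change in bond order. On average the three forming and breaking bonds stand at 34% of their change in bond order. At the transition state, N5-N3 is further along than C7-N5, and at the transition state, N5-N3 is further along than C7-C2. Along the path N5-N3 changes before C7-N5, and along the path N5-N3 changes before C7-C2. On the look of the transition state: the blind forecast that the transition state would be central does not hold: this is an early transition state.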